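How close can someone come to this step's barrier and transition state with only the drawn structures to go on?

Begin with what the forecaster could see: the reaction as drawn, `c1ccc([C:6]#[N+:4][S-:7])cc1.c1ccc([C:2]#[CH:8])nc1>>c1ccc(-[c:6]2[n:4][s:7][cH:8][c:2]2-c2ccccn2)cc1`, and the bonds that change, with no number of the calculation anywhere in view. As drawn, from left to right, this step is a 1,3-dipolar cycloaddition of a nitrile sulfide to an alkyne. Partner A is `[S-:7][N+:4]#[C:6]c1ccccc1`, which bears N4, C6 and S7, and partner B is `[CH:8]#[C:2]c1ccccn1`, which bears C2 and C8.

Read the drawing atom by atom. C6 bears the phenyl ring and is triply bonded to N4, which carries a formal positive charge. S7 is bound to N4 and carries a formal negative charge. C2 bears the pyridine ring and is triply bonded to C8, which bears the hydrogen. The bonds that form are C6-C2 and S7-C8. The product is a five-membered ring with a phenyl ring and a pyridine ring on neighbouring carbons.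

From there the forecaster reasoned toward two lengths, a barrier and a position on the path. The forecaster reasoned that a large, soft sulfur atom should keep its contact with C8 at a longer distance than a contact between two carbons. It expected C6-C2 to trail since that bond would join two conjugated positions. The forecaster thought that a narrow gap between the frontier orbitals of the partners should ease the climb from their complex. The forecaster argued that the pyridine nitrogen should lower the acceptor level of the alkyne. It expected the bending of the dipole and the distortion of the alkyne to cost something in return. The forecaster concluded that the transition state would be central since both bonds would be substantially formed relative to van der Waals contact.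

Now open the calculation, one item at a time, beginning with the optimised saddle point, which has a single imaginary frequency of 380i cm-1. Along the path the bonds change in one stage.

Take the carbon-carbon contact. The structure holds C6-C2 at 2.40 Å at the transition state, on the way to C6-C2 at 1.45 Å at the product end of the path. The blind forecast of 2.25 Å for C6-C2 at the transition state proved 0.15 Å too short, which counts as a hit.

On the sulfur side, the computed geometry has S7-C8 at 2.51 Å, on the way to S7-C8 at 1.72 Å at the product end of the path. The blind forecast of 2.45 Å for S7-C8 at the transition state proved 0.06 Å too short, which counts as a hit.

How much of each bond exists at that point? The charges are IAO charges and the bond orders are of Wiberg's kind, in the IAO basis, at B3LYP-D3(BJ)/def2-SVP. The new contacts carry C6-C2 with a bond order of 0.20 at the transition state and S7-C8 with a bond order of 0.32. The bonds drawn triple in the partners stand at C6-N4 with a bond order of 2.19 and C2-C8 with a bond order of 2.52. C6-C2 has covered 17% of the way to its product bond order, and S7-C8 has covered 26% of the way to its product bond order. The two forming bonds have made 21% of their change in bond order on average. The blind forecast that the transition state would be central does not hold: the saddle point is early.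

What of the charge? Sulfur offers one view: S7 with a charge of -0.11 e at the reactant end of the path, then S7 with a charge of 0.07 e at the transition state. Across the pair, partner A has given up 0.13 e of charge at the transition state, and partner B has taken up 0.13 e of charge at the transition state.

That leaves the energy of the step. Energies are given in electronic energy with zero-point energy at M06-2X/def2-TZVP//B3LYP-D3(BJ)/def2-SVP in the gas phase and a barrier is counted from the complex of the two partners, unless something else is named. The frontier orbitals come in here: the gap from the HOMO of partner A to the LUMO of partner B at B3LYP-D3(BJ)/def2-SVP, 4.3 eV, is smaller than the gap from the HOMO of partner B to the LUMO of partner A at B3LYP-D3(BJ)/def2-SVP, 4.9 eV. Reaching the saddle point also takes bending of each partner, and the electronic distortion energy of partner A at B3LYP-D3(BJ)/def2-SVP in the gas phase, 14.3 kcal/mol, is larger than that of partner B, 9.4 kcal/mol. Paying for that is an electronic interaction energy of -19.4 kcal/mol between the two distorted partners at the transition state at B3LYP-D3(BJ)/def2-SVP in the gas phase. The whole step delivers a reaction energy that comes to -68.3 kcal/mol between the minima at the two ends of the path, in electronic energy with zero-point energy at M06-2X/def2-TZVP//B3LYP-D3(BJ)/def2-SVP in the gas phase.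

Last comes the barrier from the complex. On the geometries optimised at B3LYP-D3(BJ)/def2-SVP, the saddle point's and those of the minima on both sides, the barrier in electronic energy with zero-point energy above the complex of the two partners in the gas phase comes to 13.6 kcal/mol at B3LYP-D3(BJ)/def2-SVP, 16.6 kcal/mol at B3LYP/6-31G(d), 14.3 kcal/mol at B3LYP-D3(BJ)/def2-TZVP, 16.4 kcal/mol at ωB97X-D/def2-SVP and 17.1 kcal/mol at M06-2X/def2-TZVP. The blind forecast of 11.0 kcal/mol for the barrier in electronic energy with zero-point energy above the complex of the two partners at M06-2X/def2-TZVP//B3LYP-D3(BJ)/def2-SVP in the gas phase proved 6.1 kcal/mol too low.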